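The reactant `FC(F)(F)C(F)(F)[C:7]#[C:9][CH2:2][O:6][CH:3]=[CH2:1]` is a chain in which an ether oxygen, O6, links two unsaturated parts. On one side O6 carries a vinyl group, made up of C3 and the terminal methylene carbon C1. On the other side it carries the methylene carbon C2, which is attached to the triple bond between C9 and C7. The far alkyne carbon, C7, bears a pentafluoroethyl group. The product `FC(F)(F)C(F)(F)[C:7]([CH2:1][CH:3]=[O:6])=[C:9]=[CH2:2]` keeps that group on C7. In it, C7 is joined to C1, and O6 belongs to an aldehyde. Reading one structure against the other gives the changes. C1-C7 forms. O6-C2 breaks. C3-O6 rises to a double bond, and so does C2-C9. C1-C3 drops to a single bond, and C9-C7 drops from a triple bond to a double bond, so that C7, C9 and C2 end as an allene. The atoms C1, C3, O6, C2, C9 and C7 make up a ring of six atoms at the transition state.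

From the structures alone, the forecaster pictured a cyclic shift with a single saddle point and no intermediate, so that the path would run in one stage. The forecaster reasoned that the fluorinated group makes C7 the electrophilic end of the alkyne (probably a mistake, as such a group normally gives that role to the other alkyne carbon, C9), and that C1 would engage C7 readily. On that reasoning, this should bring the barrier down somewhat, but the forecaster thought that the cost of bending the linear alkyne toward the allene shape would limit the gain. On the sequence, the forecaster argued that the attack of C1 on C7 would run ahead of the ether cleavage, since it judged the propargylic carbon-oxygen bond to be relatively strong. The forecaster assumed an exothermic step, because a carbonyl group replaces an enol ether, and it concluded that the saddle point should be early.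

To follow the path, two conventions are needed. For the energies, the level is B3LYP-D3(BJ)/def2-SVP in the gas phase and the energies are given in electronic energy, unless something else is named; a barrier is counted from the minimum at the reactant end of the path. For the bonds, the bond orders are of Wiberg's kind, in the IAO basis.

The place to look at in the molecule is the pair of ends of the six-atom ring: the contact between C1 and C7, and the ether link between O6 and C2. At the top of the profile, at 37% of the stretch of the path in which the bonds change the electronic energy at B3LYP-D3(BJ)/def2-SVP in the gas phase is 24.1 kcal/mol above the minimum at the reactant end of the path, with C1-C7 at 2.00 Å (bond order 0.43), O6-C2 at 1.53 Å (0.79). On the location of that saddle point, the blind forecast that the transition state would be early holds: judged by how far the bond changes have come, the transition state is early. The forecast that C1-C7 would change before O6-C2 along the path holds: along the path O6-C2 lags behind C1-C7.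

What remains to be seen is where the two bonds stand at the product end, once the allene and the aldehyde are in place. There, at 98% of the stretch of the path in which the bonds change the electronic energy at B3LYP-D3(BJ)/def2-SVP in the gas phase is 7.2 kcal/mol below the minimum at the reactant end of the path, with C1-C7 at 1.55 Å (bond order 0.93), O6-C2 at 2.33 Å (0.06). As to the form of the profile between these ends, the blind forecast that the path would run in one stage holds: the path runs in one stage.

The last question is how high the climb is. The path itself has a barrier in electronic energy above the minimum at the reactant end of the path at B3LYP-D3(BJ)/def2-SVP in the gas phase that comes to 24.1 kcal/mol. A single-point energy on the same geometries yields a barrier in electronic energy above the minimum at the reactant end of the path at ωB97M-V/def2-TZVP//B3LYP-D3(BJ)/def2-SVP in the gas phase that comes to 27.9 kcal/mol. Regarding the height, the blind forecast of 28.0 kcal/mol for the barrier in electronic energy above the minimum at the reactant end of the path at B3LYP-D3(BJ)/def2-SVP in the gas phase came out 3.9 kcal/mol too high.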